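Notes to self on `[H]/N=[CH:9]\C.[H]/N=[CH:5]/[O:4]C>>[H]/N=[C:9](\C)[O:4]C.N=[CH2:5]`. The forecaster thought at once of a four-centre exchange between two imine carbons, with nothing around that could ease it.

What the drawn structures say. The reactants are `[H]/N=[CH:9]\C` and `[H]/N=[CH:5]/[O:4]C`. C9 carries a methyl group and H9. C5 carries the methoxy oxygen O4. In the products, `[H]/N=[C:9](\C)[O:4]C` and `N=[CH2:5]`, the two carbons have swapped these partners. C9-H9 breaks and C5-O4 breaks. C5-H9 forms and O4-C9 forms. The reacting atoms C9, H9, C5 and O4 make a ring of four atoms at the transition state.

Now the reasoning that was done blind. The forecaster reasoned that a closed-shell exchange in so tight a ring would have poor orbital overlap, so it expected a very high barrier. It thought that the lone pairs on O4 could help somewhat, because the oxygen might begin to bond to C9 while it is still attached to C5. The forecaster pictured some hydride-like character in the hydrogen transfer, with C5 expected to turn cationic and its nitrogen expected to steady that charge. Even with this help the barrier was expected to stay very high.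

On the position of the transition state, the forecaster argued that the same types of bond are traded on both sides, so the net energy change should be small. It reasoned that the methyl group on the product imidate would stabilise a little, and that making the unsubstituted imine from the methyl-substituted one would cost about as much. From that balance it expected a central transition state.

On the moving hydrogen, the forecaster reasoned that a carbon-to-carbon transfer in such a ring should stretch both partial bonds beyond a normal carbon-hydrogen bond. It expected close to balanced distances. It guessed C9-H9 to be slightly the shorter of the two, since it thought that the departure of the methoxy group would run ahead of the hydrogen transfer.

The saddle point and the energies are the RGD1 data set's: electronic energies at B3LYP-D3/TZVP in the gas phase, each side as the set optimised it, each molecule on its own. The set assigned the saddle point to this reaction with a trained classifier and reports no path followed from it at a DFT level. Bond orders (Wiberg, IAO basis) and IAO charges are ours, at B3LYP-D3(BJ)/def2-SVP on the set's geometries.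

Geometry comes before energy in these notes. For the hydrogen's new partner, the optimised saddle point has a C5-H9 distance of 1.34 Å at the transition state. The forecast of 1.42 Å for C5-H9 came out 0.08 Å too long, which counts as a hit. On the other side of H9 the structure shows a C9-H9 distance of 1.36 Å. For this bond, the forecast of 1.36 Å for C9-H9 came out exactly right, which counts as a hit. The two bonds to oxygen complete the ring, with an O4-C9 distance of 1.75 Å and a C5-O4 distance of 1.74 Å.

Bond orders next, worth keeping beside the lengths. The bond order of C5-H9 at the transition state, 0.44, is smaller than that of O4-C9, 0.50. For the breaking pair, the bond order of C5-O4 at the transition state, 0.50, is larger than that of C9-H9, 0.42. As shares of each bond's change: C5-H9 stands at 47% of its change in bond order at the transition state, and O4-C9 stands at 46% of its change in bond order. Likewise C9-H9 stands at 54% of its change in bond order, and C5-O4 stands at 54% of its change in bond order. Over the whole ring, the four forming and breaking bonds have made 50% of their change in bond order on average. Where the saddle point stands between the two sides: the blind forecast that the transition state would be central holds: the saddle point is central.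

Energies to finish. The exchange of partners comes with a reaction energy that comes to 0.2 kcal/mol. For the back reaction the data set has a reverse barrier of 78.2 kcal/mol above the separate products. In the forward direction the calculation finds a barrier above the separate reactants that comes to 78.4 kcal/mol. On that height, the blind forecast of 88.0 kcal/mol for the barrier came out 9.6 kcal/mol too high.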